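We begin at the reactant end of the path, with the structures on the board: `CO[B:8](OC)[CH2:6]/[CH:7]=[CH:1]/c1cccc(C#N)c1>>CO[B:8](OC)[C@@H:1](c1cccc(C#N)c1)[CH:7]=[CH2:6]`. On the left, B8 carries two methoxy groups and one carbon, the methylene carbon C6. C6 is bonded to C7, C7 is joined to C1 by a double bond, and C1 bears a benzene ring with a cyano group in the meta position. On the right, B8 is bonded to C1, which now bears the ring, B8, C7 and one hydrogen, and C6 is a terminal methylene carbon, double-bonded to C7. The methoxy groups and the ring are drawn alike on both sides. B8 has three bonded neighbours on both sides: two oxygens and one carbon. Let us count hydrogens as well: C6 has two on both sides, C7 has one and C1 has one, so no hydrogen moves.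

Laying the two drawings side by side, we can name the changes. B8-C1 forms and B8-C6 breaks. C6-C7 rises to a double bond, and C7-C1 drops to a single bond. Boron has gone from one end of the three-carbon chain to the other, and C1 is drawn as a stereocentre on the right.

As drawn, from left to right, this step is a 1,3-borotropic shift of an allylboron compound.

Two conventions go on the board now. Energies are given in electronic energy at B3LYP-D3(BJ)/def2-SVP in the gas phase, unless something else is named, and a barrier is counted from the minimum at the reactant end of the path. For the bonds, the charges are IAO charges and the bond orders are of Wiberg's kind, in the IAO basis. The path runs in one stage.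

The atom to keep our eyes on is B8, with its distances to C1 and C6. At 26% of the stretch of the path in which the bonds change the electronic energy at B3LYP-D3(BJ)/def2-SVP in the gas phase is 25.8 kcal/mol above the minimum at the reactant end of the path, with B8-C1 at 2.40 Å (bond order 0.12), B8-C6 at 1.60 Å (0.87).

Where does the transition state lie? The transition state lies at 58% of the stretch of the path in which the bonds change. How far have the bond changes come there? Judged by how far the bond changes have come, the transition state is central. And how high does this saddle point stand? The calculation gives a 39.8 kcal/mol barrier in electronic energy above the minimum at the reactant end of the path at B3LYP-D3(BJ)/def2-SVP in the gas phase. Beside it we write a 38.4 kcal/mol barrier in electronic energy above the minimum at the reactant end of the path at ωB97M-V/def2-TZVP//B3LYP-D3(BJ)/def2-SVP in the gas phase.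

We return to B8 and its two carbons, C1 and C6, beyond the saddle point. At 99% of the stretch of the path in which the bonds change the electronic energy at B3LYP-D3(BJ)/def2-SVP in the gas phase is 21.3 kcal/mol above the minimum at the reactant end of the path, with B8-C1 at 1.59 Å (bond order 0.85), B8-C6 at 2.59 Å (0.08).

The point at 99% of that stretch is not the path's end: its energy stands 11.4 kcal/mol above the minimum at the product end of the path. The step carries a 9.9 kcal/mol reaction energy in electronic energy between the minima at the two ends of the path at B3LYP-D3(BJ)/def2-SVP in the gas phase.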